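Take nothing on trust and begin with the drawing: `C[CH:8](N)[NH:5][CH:7](C)[CH:9](C)O>>C/[C:8](N)=[NH+:5]\[CH-:7]C.C[CH2:9]O`. C8 carries a methyl group, an amino group, the hydrogen H8 and N5. N5 bears one hydrogen of its own and links C8 to C7. C7 carries a methyl group and a hydrogen, and its neighbour C9 carries a methyl group, a hydroxyl group and a hydrogen. What has to change to get from the left side to the right? H8 leaves C8 and ends on C9, so C8-H8 breaks and C9-H8 forms. C9-C7 breaks as well, and the one molecule becomes two. C8-N5 rises to a double bond. The product holding C8 shows a formal positive charge on N5 and a formal negative charge on C7; the other product is neutral and keeps its hydroxyl group on C9.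

The drawing says nothing about energy, so what else has to be known? How high is the saddle point of this change, and does the answer depend on which level is asked? The saddle point and the minima on both sides were optimised at B3LYP-D3(BJ)/def2-SVP in gas phase. Every other level here is a single point on those geometries, so the structures stay fixed and only the energy evaluation differs. What does each change of level do to the barrier, and in which direction? A sceptic first asks how the numbers are counted: energies are given in electronic energy at B3LYP-D3(BJ)/def2-SVP in the gas phase, unless something else is named, and a barrier is counted from the minimum at the reactant end of the path.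

The first test keeps the basis set of the optimisation. In electronic energy in the gas phase, the change from B3LYP-D3(BJ)/def2-SVP to B3LYP/def2-SVP//B3LYP-D3(BJ)/def2-SVP moves the barrier, counted from the minimum at the reactant end of the path, by 0.4 kcal/mol, which counts as about the same. Two further levels differ from the geometry's own in both functional and basis set. Take the first of them on its own. In electronic energy in the gas phase, the change from B3LYP-D3(BJ)/def2-SVP to M06-2X/def2-TZVP//B3LYP-D3(BJ)/def2-SVP raises the barrier, counted from the minimum at the reactant end of the path, by 12.0 kcal/mol. What of the remaining one? In electronic energy in the gas phase, the change from B3LYP-D3(BJ)/def2-SVP to ωB97M-V/def2-TZVP//B3LYP-D3(BJ)/def2-SVP raises the barrier, counted from the minimum at the reactant end of the path, by 12.3 kcal/mol.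

Those are differences, and a reader who quotes a barrier needs the heights themselves. Level by level, the barrier in electronic energy above the minimum at the reactant end of the path in the gas phase, always with the saddle point and the minima on both sides as optimised at B3LYP-D3(BJ)/def2-SVP, comes to 76.6 kcal/mol at B3LYP-D3(BJ)/def2-SVP, 76.1 kcal/mol at B3LYP/def2-SVP, 88.6 kcal/mol at M06-2X/def2-TZVP and 88.8 kcal/mol at ωB97M-V/def2-TZVP.

One question is left: how do the two ends of the path lie relative to each other? The calculation gives a reaction energy of 36.1 kcal/mol in electronic energy between the minima at the two ends of the path at B3LYP-D3(BJ)/def2-SVP in the gas phase. Beside it stands a reaction energy of 34.0 kcal/mol in electronic energy between the minima at the two ends of the path at B3LYP/def2-SVP//B3LYP-D3(BJ)/def2-SVP in the gas phase. Next comes a reaction energy of 45.5 kcal/mol in electronic energy between the minima at the two ends of the path at M06-2X/def2-TZVP//B3LYP-D3(BJ)/def2-SVP in the gas phase. The remaining figure is a reaction energy of 47.4 kcal/mol in electronic energy between the minima at the two ends of the path at ωB97M-V/def2-TZVP//B3LYP-D3(BJ)/def2-SVP in the gas phase.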